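A: Start with what is drawn. The first member is `[H]/N=C(\N)[CH:8]([OH:9])/[N:4]=[N:3]/[H]`, the second `[H]/N=C/[CH:8]([OH:9])/[N:4]=[N:3]/[H]`. In each, C8 bears the hydrogen H8, the hydroxyl oxygen O9 with H9, the diazene nitrogen N4, and one further group.
B: And that further group is the only change?
A: Yes. It is a carbamimidoyl group in one member and a trans iminomethyl group in the other. It sits directly on C8, an atom whose bond to H8 breaks.
B: Give me the bonds as drawn.
A: N4-H8 forms and N3-H9 forms. C8-H8 breaks and O9-H9 breaks. The labelled reaction of the carbamimidoyl member is `[H]/N=C(\N)[CH:8](/[N:4]=[N:3]/[H])[OH:9]>>[H]/N=C(\N)[C:8]([NH:4][NH2:3])=[O:9]`. The reacting atoms form a ring of six atoms at the transition state.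
B: What would one expect from the structures alone?
A: The forecaster pictured C8 as short of electrons while H8 departs. It reasoned, mistakenly, that the amino nitrogen of the carbamimidoyl group could push density toward C8 and ease that departure; that nitrogen's lone pair in fact feeds the group's own imine bond, not C8. The plain imine group was thought to lack such a donor and to pull density away from C8. The forecaster expected the reactant to feel the same supposed effect to a weaker degree. It therefore expected the carbamimidoyl member to have the lower barrier, by a clear margin.
B: Fix the convention before any energy.
A: Agreed: unless something else is named, an energy here is an electronic energy at ωB97M-V/def2-TZVP on geometries from B3LYP-D3(BJ)/def2-SVP in the gas phase, and a barrier is counted from the minimum at the reactant end of the path. On the ordering, the blind forecast that the carbamimidoyl member would have the lower barrier holds: the barrier in electronic energy above the minimum at the reactant end of the path at ωB97M-V/def2-TZVP//B3LYP-D3(BJ)/def2-SVP in the gas phase for the carbamimidoyl member, 35.1 kcal/mol, is lower than that for the iminomethyl (trans) member, 36.4 kcal/mol.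
B: And the size of the gap?
A: The barrier in electronic energy above the minimum at the reactant end of the path at ωB97M-V/def2-TZVP//B3LYP-D3(BJ)/def2-SVP in the gas phase of the iminomethyl (trans) member lies 1.3 kcal/mol above that of the carbamimidoyl member. The blind forecast of 2.0 kcal/mol for the gap by which the carbamimidoyl member would lie below the other, both barriers taken in electronic energy above the minimum at the reactant end of the path at ωB97M-V/def2-TZVP//B3LYP-D3(BJ)/def2-SVP in the gas phase, came out 0.7 kcal/mol too large, which counts as a hit.
B: Now the transition states. What do the terms mean?
A: Here by bond order is meant the Wiberg bond order in the IAO basis, by charge the IAO charge, at B3LYP-D3(BJ)/def2-SVP. The changed group stands on C8. The bond to ask about next is C8-H8.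
B: How far has it come against the oxygen side?
A: At the transition state of the carbamimidoyl member, O9-H9 is further along than C8-H8, and at the transition state of the carbamimidoyl member, O9-H9 and N3-H9 are about equally far along.
B: The other member?
A: At the transition state of the iminomethyl (trans) member, C8-H8 is less advanced than O9-H9, and at the transition state of the iminomethyl (trans) member, O9-H9 and N3-H9 are about equally far along.
B: What of the two new bonds to nitrogen?
A: In the optimised saddle point, N4-H8 at the transition state of the carbamimidoyl member, 1.51 Å, is longer than N3-H9, 1.04 Å. For the second structure, N3-H9 at the transition state of the iminomethyl (trans) member, 1.04 Å, is shorter than N4-H8, 1.53 Å.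
B: Is there a list of what the two share?
A: The two members are about the same in the N4-H8 distance, the N3-H9 distance, the C8-H8 distance, the O9-H9 distance, the charge on H8, the charge on C8, the charge on H9 and the charge on N3, all at the transition state.
B: That leaves O9 and N4. Which charges do they carry?
A: The calculation puts -0.59 e on O9 at the transition state of the carbamimidoyl member and -0.12 e on N4. Its counterpart has -0.57 e on O9 at the transition state of the iminomethyl (trans) member and -0.14 e on N4.
B: Where along the path do the saddle points lie?
A: By the computed progress, the transition state is late in both members.
B: And where does the step end?
A: At the acyl hydrazide, `[H]/N=C(\N)C(=O)NN` or `[H]/N=C/C(=O)NN`, and the reaction energy in electronic energy between the minima at the two ends of the path at ωB97M-V/def2-TZVP//B3LYP-D3(BJ)/def2-SVP in the gas phase for the carbamimidoyl member, -28.9 kcal/mol, is lower than that for the iminomethyl (trans) member, -26.8 kcal/mol.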